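Three groups sit next to the reacting atoms in `CC[C:6]1=[C:7](C)[N:1](C)[C:9](=[O:3])[C:5]1=O>>CC[C:6](/[C:7](C)=[N:1]/C)=[C:5]=O.[C-:9]#[O+:3]`: an ethyl group on C6, a methyl group on C7 and a methyl group on N1. As drawn, from left to right, this step is a loss of carbon monoxide from a pyrrole-2,3-dione to an imidoylketene. The reactant `CC[C:6]1=[C:7](C)[N:1](C)[C:9](=[O:3])[C:5]1=O` contains a five-membered ring of four carbon atoms and one nitrogen atom. Its ring bonds are N1-C9, C9-C5, C5-C6, C6-C7 and N1-C7. The one double bond inside the ring joins C6 and C7. Two neighbouring ring atoms, C9 and C5, are carbonyl carbons: C9 carries O3 and is bonded to N1, and C5 carries an oxygen atom that bears no label. N1 has three single bonds, to C7, to C9 and to its methyl group. Two bonds break, N1-C9 and C9-C5, and both belong to C9. That atom stays bonded to O3 alone: C9-O3 rises to a triple bond in `[C-:9]#[O+:3]`, which is drawn with a formal negative charge on C9 and a formal positive charge on O3. The remaining atoms make up the open chain `CC[C:6](/[C:7](C)=[N:1]/C)=[C:5]=O`, and the ring is gone. N1-C7 rises to a double bond, so an imine unit joins C7, which keeps its methyl group, to N1, which keeps its own. C6-C7 drops to a single bond. C5-C6 rises to a double bond, so C5 stands between C6 and its oxygen atom in a ketene unit, and C6 bears the ethyl group and C7. The bonds to the ethyl group and to both methyl groups are absent from the bonds that change. In this class one molecule passes through the saddle point; level, geometries and harmonic frequencies: B3LYP-D3(BJ)/def2-SVP, gas phase; both barriers count from the reactant at its lowest located minimum. Zero-point energy is what a molecule's vibrations keep at absolute zero; a barrier takes in its change from starting point to saddle point. 51.4 kcal/mol in electronic energy, 47.9 kcal/mol with zero-point energy: a correction of -3.5 kcal/mol. Four in five of 176 counted reactions of the class show a correction from -3.7 kcal/mol to -3.2 kcal/mol, median -3.5 kcal/mol. What to try on a further reaction of the class: take off 3.5 kcal/mol, allow a margin of 0.3 kcal/mol; at least four cases in five stayed inside that. Here: 51.4 kcal/mol less 3.5 kcal/mol leaves 47.9 kcal/mol, against 47.9 kcal/mol computed: 0.0 kcal/mol apart, inside the margin.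

How often such an estimate holds was counted on some computed cases of the class; for further cases it may hold less often.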